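`CO[C:3](=O)[C@@:6]1(C)[CH:1]=[CH:5][C:4](c2ccc(Cl)cc2)=[CH:9]1`

Start with what sits where. C6 is the saturated ring carbon and carries two groups: a methyl group and the ester group, attached through its carbonyl carbon C3. C1 stands next to C6 and bears a hydrogen. On the other side of C6 stands C9, also with a hydrogen. C4 carries the chlorophenyl group, and C5 links C1 to C4. The ring is five-membered. As drawn, the reaction is `CO[C:3](=O)[C@@:6]1(C)[CH:1]=[CH:5][C:4](c2ccc(Cl)cc2)=[CH:9]1>>CO[C:3](=O)[C@@H:1]1[C:6](C)=[CH:9][C:4](c2ccc(Cl)cc2)=[CH:5]1`.

The step drawn here, read from left to right, is a [1,5]-sigmatropic shift of an acyl group around a cyclopentadiene ring.

C3-C6 breaks and C3-C1 forms. C6-C9 rises to a double bond, and C5-C4 rises to a double bond. C1-C5 drops to a single bond, and C4-C9 drops to a single bond. On the right, C1 is the saturated carbon, with the ester group and its hydrogen, and C6 keeps its methyl group.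

From these structures one would expect a concerted shift, with C3 sliding from C6 to C1. The forecaster pictured C3 bridged between C6 and C1 at the transition state. It reasoned that the carbonyl carbon could accept electron density from the ring in that arrangement, and that the barrier should end up below what a plain alkyl group would need. With breaking and making going on in step, neither bond should run clearly ahead of the other. The transition state should sit near the middle of the path. The path should run in a single stage through a single saddle.

Now the calculation. Unless something else is named, an energy here is an electronic energy at B3LYP-D3(BJ)/def2-SVP in the gas phase, and a barrier is counted from the minimum at the reactant end of the path. Also, the bond orders are of Wiberg's kind, in the IAO basis.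

The bonds to follow are C3-C1 and C3-C6, both on C3. 50% into the stretch of the path in which the bonds change, the electronic energy at B3LYP-D3(BJ)/def2-SVP in the gas phase stands at 28.3 kcal/mol above the minimum at the reactant end of the path; C3-C1 is 1.91 Å long (bond order 0.40), C3-C6 is 1.90 Å long (0.44).

How high is the climb? The calculation shows a 30.7 kcal/mol barrier in electronic energy above the minimum at the reactant end of the path at ωB97M-V/def2-TZVP//B3LYP-D3(BJ)/def2-SVP in the gas phase. Beside it stands a 28.3 kcal/mol barrier in electronic energy above the minimum at the reactant end of the path at B3LYP-D3(BJ)/def2-SVP in the gas phase. The blind forecast of 26.0 kcal/mol for the barrier in electronic energy above the minimum at the reactant end of the path at B3LYP-D3(BJ)/def2-SVP in the gas phase lies 2.3 kcal/mol under the calculated value.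

Where does the transition state lie? The transition state lies at 52% of the stretch of the path in which the bonds change. The blind forecast that the transition state would be central holds: the two forming and breaking bonds have made 49% of their change in bond order at the transition state, on average: by that measure (under 40% early, over 60% late) it is central; where it lies on the way, in per cent of the stretch, is another measure.

Do the two bonds on C3 change in step? The blind forecast that the two bonds would change together along the path is left without a verdict here. Bond by bond, C3-C1 is half changed at 54% of the stretch of the path in which the bonds change, and C3-C6 is half changed at 49% of that stretch.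

As for the shape of the profile, the blind forecast that the path would run in one stage holds: the path runs in one stage.

Further along, the same two bonds on C3 are the ones to read again. 97% into the stretch of the path in which the bonds change, the electronic energy at B3LYP-D3(BJ)/def2-SVP in the gas phase stands at 5.9 kcal/mol above the minimum at the reactant end of the path; C3-C1 is 1.56 Å long (bond order 0.88), C3-C6 is 2.26 Å long (0.05).

The point at 97% of that stretch is not the path's end: its energy stands 9.6 kcal/mol above the minimum at the product end of the path. The step has a reaction energy of -3.7 kcal/mol in electronic energy between the minima at the two ends of the path at B3LYP-D3(BJ)/def2-SVP in the gas phase.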